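Let us put on the board what the forecaster could see, and what it could not. It had the drawn structures, the list of bonds that change, the level and the medium. It had no geometry of the saddle point and no energy.

The reactants are `[H]/N=[C:8]1\O[CH:6]1[C:9](C)=[CH2:1]` and `[H][H]`, and the product is `[H]/N=[CH:8]\O[CH:6]=[C:9](C)[CH3:1]`. In the organic reactant C8, C6 and an oxygen make a three-membered ring. C8 also carries the imine nitrogen, and C6 carries C9, which holds a methyl group and is doubly bonded to the methylene carbon C1. Between the reactant picture and the product picture, Ha-Hb breaks and C6-C8 breaks, while C8-Ha forms and C1-Hb forms. C1-C9 drops to a single bond and C9-C6 rises to a double bond. The six reacting atoms Ha, Hb, C1, C9, C6 and C8 form a ring at the transition state.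

Now the forecaster's reasoning. The forecaster reasoned that C8 is made electron poor by its nitrogen and oxygen neighbours, so it should take the hydridic hydrogen. It thought that C1 would be the electron-rich carbon and would take the protic hydrogen. This polarisation and the opening of the small ring were expected to bring the barrier below that of a plain addition of hydrogen to a double bond. The forecaster held that splitting hydrogen with no metal at hand would still be costly, and it guessed its barrier on that balance. For the geometry, it expected Ha-Hb to be stretched but still intact at the saddle point. It expected C8-Ha to be partly made and longer than an ordinary bond between carbon and hydrogen. The forecaster argued that a weak ring bond and a large release of energy should place the saddle point toward the reactant side, but that the need to activate hydrogen should hold it back. Its guess for the position was therefore central.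

What does the geometry look like? The calculation gives C8-Ha at 1.45 Å and C1-Hb at 1.57 Å and Ha-Hb at 0.93 Å and C6-C8 at 1.62 Å at the transition state. For how much bonding sits in each contact we need a definition: bond orders are Wiberg bond orders in the IAO basis and charges are IAO charges, at B3LYP-D3(BJ)/def2-SVP on the data set's geometries. With that, the calculation gives Ha-Hb with a bond order of 0.49 at the transition state and C6-C8 with a bond order of 0.68. On these two breaking bonds: at the transition state, C6-C8 is less advanced than Ha-Hb. For the two new bonds to hydrogen, the bond order of C8-Ha at the transition state, 0.39, is larger than that of C1-Hb, 0.33. Over all four, the four forming and breaking bonds have made 39% of their change in bond order on average at the transition state, and the calculation also gives a synchronicity of 0.87 at the transition state. The charges at the two carbons that receive hydrogen come out as C8 with a charge of 0.29 e at the transition state and C1 with a charge of -0.32 e.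

Next we ask how high the saddle point stands. For that, barriers are counted from the separate reactants, each as the data set optimised it on its own; unless something else is named they are given in electronic energy, in the gas phase, at B3LYP-D3/TZVP. The energies are the RGD1 data set's own, at B3LYP-D3/TZVP; the set assigned the saddle point to this reaction with a trained classifier and reports no path followed from it at a DFT level; bond orders and charges are ours, at B3LYP-D3(BJ)/def2-SVP on the data set's geometries. The calculation gives a barrier of 45.3 kcal/mol in electronic energy at B3LYP-D3/TZVP in the gas phase (above the separate reactants, each as the data set optimised it on its own). Between the two sides it gives a reaction energy of -47.8 kcal/mol in electronic energy at B3LYP-D3/TZVP in the gas phase (between the molecules of the two sides, each as the data set optimised it on its own). For the way back it gives a 93.1 kcal/mol reverse barrier in electronic energy at B3LYP-D3/TZVP in the gas phase (above the product as the data set optimised it on its own).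

We go through the guesses one by one. On the new bond at the imine carbon: the blind forecast of 1.50 Å for C8-Ha at the transition state came out 0.05 Å too long, which counts as a hit. On the hydrogen molecule: the forecast of 1.02 Å for Ha-Hb came out 0.09 Å too long, which counts as a hit. On where the saddle point lies: the blind forecast that the transition state would be central does not hold: the saddle point is early. On the height: the blind forecast of 37.0 kcal/mol for the barrier in electronic energy at B3LYP-D3/TZVP in the gas phase (above the separate reactants, each as the data set optimised it on its own) came out 8.3 kcal/mol too low.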